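Which bonds have to be made and which broken in `F/[CH:3]=[CH:1]/[CH:2]=[CH2:9].N#C[C:5]#[C:6]C#N>>N#C[C:5]1=[C:6](C#N)[C@@H:3](F)[CH:1]=[CH:2][CH2:9]1`? As drawn, from left to right, this step is a Diels-Alder reaction with an alkyne as the dienophile. Two bonds form, C9-C5 and C3-C6. What are the two molecules that make them? The diene `[CH2:9]=[CH:2]/[CH:1]=[CH:3]/F` is a chain of four carbons, running C3, C1, C2, C9, with a double bond at each end of the chain. C3 carries a fluorine and a hydrogen, C9 is a methylene end with two hydrogens, and C1 and C2 carry one hydrogen each. The alkyne `N#C[C:5]#[C:6]C#N` has a triple bond between C5 and C6, and each of these two carbons carries a cyano group. Does any bond break outright? No: the drawing shows changes of bond multiplicity. C5-C6 drops to a double bond. C1-C3 drops to a single bond, and so does C9-C2. C2-C1 rises to a double bond. At the saddle point the reacting atoms form a ring of six atoms. And what is new in the product `N#C[C:5]1=[C:6](C#N)[C@@H:3](F)[CH:1]=[CH:2][CH2:9]1`? It has a six-membered carbon ring, closed by C9-C5 and C3-C6, and C3 is now a stereocentre bearing the fluorine and one hydrogen. Both barriers start from the separated molecules; B3LYP-D3(BJ)/def2-SVP is the level of geometries, harmonic frequencies and energies alike; the gases are ideal, 1 atm each, 298.15 K; in this class two molecules meet at the saddle point. The Gibbs free energy of activation is the electronic barrier plus the changes in zero-point energy and thermal enthalpy, plus the entropy term, which is minus the temperature times the change in entropy. A barrier of 23.3 kcal/mol in free energy stands beside this step's electronic barrier of 11.3 kcal/mol: the correction is +12.0 kcal/mol. The entropy term alone comes to +11.7 kcal/mol: at the saddle point two molecules move as one unit, and free motion has turned into vibration. Four in five corrections among 377 counted steps of this class fall between +11.9 kcal/mol and +15.3 kcal/mol; the median is +13.5 kcal/mol; the step told here lies inside that range. With only the electronic barrier of a further step in hand: add 13.5 kcal/mol, keep 1.8 kcal/mol as margin; at least four of five counted steps lay inside. Checked on this step itself: 24.8 kcal/mol from the rule, 23.3 kcal/mol from the calculation, a distance of 1.5 kcal/mol, inside the margin.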